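`CSc1ccc([N:7]=[N+:1]=[N-:8])cc1.N#C[C:3](C#N)=[CH2:2]>>CSc1ccc([N:7]2[N:1]=[N:8][CH2:2][C:3]2(C#N)C#N)cc1`

`C[Si](C)(C)[N:7]=[N+:1]=[N-:8].N#C[C:3](C#N)=[CH2:2]>>C[Si](C)(C)[N:7]1[N:1]=[N:8][CH2:2][C:3]1(C#N)C#N`

Each of the two reactions drawn here, read from left to right, is a 1,3-dipolar cycloaddition of an azide to an alkene.

The 4-(methylthio)phenyl member and the trimethylsilyl member share one alkene and one set of bond changes. In that alkene, C2 is a methylene end and C3 carries two cyano groups. The azide in each member is a chain of three nitrogen atoms, N7, N1 and N8, drawn with a formal positive charge on N1, the atom in the middle, and a formal negative charge on the terminal N8. Two bonds form in each reaction: N7-C3 and N8-C2. The C3-C2 double bond drops to a single bond, and the N7-N1 double bond drops to a single bond. The drawing shows no bond that breaks outright.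

The one group that is changed stands on N7, an atom that gains a bond, so it sits directly on a reacting atom. In the 4-(methylthio)phenyl member, N7 is bonded to a carbon of a benzene ring, and a methylthio group occupies the ring position para to that carbon. In the trimethylsilyl member, N7 is bonded to a silicon atom carrying three methyl groups.

Each product contains a ring of five atoms: N7, N1, N8, C2 and C3. In that ring, N1 and N8 are joined by a double bond, C2 is a methylene group, C3 holds both cyano groups, and N7 keeps the group of its member.

The zero of both barriers is the separated molecules; no lower barrier is named where the two lie within 1.0 kcal/mol; every barrier below is computed at B3LYP-D3(BJ)/def2-SVP in the gas phase; both kinds of energy rest on the geometries computed at B3LYP-D3(BJ)/def2-SVP, and the harmonic frequencies are computed there too; the free energies are for 298.15 K, each molecule taken as an ideal gas at 1 atm; the free energy, unlike the electronic energy, counts that two separate molecules give up free motion to reach one saddle point.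

In electronic energy the barrier is 9.0 kcal/mol for the 4-(methylthio)phenyl member and 10.4 kcal/mol for the trimethylsilyl member, a gap of 1.4 kcal/mol with the 4-(methylthio)phenyl member as the lower.

The barriers in free energy are 22.1 kcal/mol for the 4-(methylthio)phenyl member and 24.9 kcal/mol for the trimethylsilyl member; between the two lies a gap of 2.8 kcal/mol, the 4-(methylthio)phenyl member being the lower.

With the change of the kind of energy the 4-(methylthio)phenyl member's barrier moves by +13.1 kcal/mol and the trimethylsilyl member's by +14.5 kcal/mol; with its sign, as the trimethylsilyl member's barrier less the 4-(methylthio)phenyl member's, the gap reads +1.4 kcal/mol and then +2.8 kcal/mol: a move of 1.4 kcal/mol.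

With 490 pairs of 505 reactions of this class counted, a gap moves by 0.5 kcal/mol in the median where a barrier moves by 13.8 kcal/mol (sizes alone), and by 1.0 kcal/mol or less in eight pairs of ten; among the 278 pairs with a called gap in electronic energy the order is the same in free energy for 222, the other way round for none and too close to call for 56; the count holds this pair too.

For a further pair of this class, the gap in electronic energy stands for the gap in free energy, give or take 1.0 kcal/mol in eight cases of ten; the barriers themselves move at least twice as far: 13.8 kcal/mol in the median against 0.5 kcal/mol; these numbers are on the change of the kind of energy alone, not on how true the harmonic treatment is.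

With 1.4 kcal/mol, the move of this pair's gap lies beyond the 1.0 kcal/mol that eight of ten keep; the 4-(methylthio)phenyl member has the lower barrier in electronic energy and in free energy alike: the order holds.

How often such an estimate holds was counted on some computed cases of the class; for further cases it may hold less often.

Outside that comparison, on the same geometries, the more reliable ωB97M-V/def2-TZVP gives electronic barriers of 16.8 kcal/mol for the 4-(methylthio)phenyl member and 17.3 kcal/mol for the trimethylsilyl member.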